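Bonds to make and break in `O=[c:5]1[o:6][n:4][c:3]([CH2:9]c2cccc(C(F)(F)F)c2)[o:7]1>>O=[C:5]=[O:6].FC(F)(F)c1cccc([CH2:9][N:4]=[C:3]=[O:7])c1`, by label: C9-N4 forms, while C9-C3, N4-O6 and C5-O7 break. As drawn, from left to right, this step is a loss of carbon dioxide from a dioxazolone to an isocyanate (the Lossen type).

Left side, one molecule. Its ring has five atoms, running C5, O6, N4, C3, O7 and back to C5. C5 is a carbonyl carbon: a doubly bonded oxygen with no label sits outside the ring, and its two ring bonds go to O6 and O7. N4 has just two neighbours, O6 by a single bond and C3 by a double bond. C3 has three neighbours: N4, O7 and the side chain through C9. C9 is a methylene carbon with two hydrogens, and its remaining bond goes to a benzene ring. That benzene ring has a trifluoromethyl group meta to C9.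

Right side, two separate molecules. One is carbon dioxide, made of C5, O6 and the unlabelled oxygen. The other is the isocyanate, where the chain runs from the benzene ring through C9 and N4 to C3 and ends at O7. C3 now has two neighbours, N4 and O7, with a double bond to each. N4 has C9 and C3 as neighbours. The five-membered ring is gone on the product side. C9 passes from C3 to N4. C3-O7 rises to a double bond, and O6-C5 rises to a double bond as well.

Only the level of the energy changes: the geometries are those of B3LYP-D3(BJ)/def2-SVP; each reaction energy is taken between the separate, relaxed molecules of the two sides; all energies are electronic energies in the gas phase. This step's reaction energy is -38.7 kcal/mol at B3LYP-D3(BJ)/def2-SVP and -35.6 kcal/mol at ωB97M-V/def2-TZVP: the reaction energy shifts by +3.1 kcal/mol. Among the 256 steps counted for this class, the same change of level shifts the reaction energy by +3.1 kcal/mol in the median, by +2.8 kcal/mol to +3.5 kcal/mol in eight of ten; this step is among those counted and lies inside that span. For a further step in this class, the reaction energy at ωB97M-V/def2-TZVP is estimated as the one at B3LYP-D3(BJ)/def2-SVP plus 3.1 kcal/mol, usually to within 0.4 kcal/mol, as far as that span reaches from the median; such a margin covers the move from one level to the other and says nothing of the error left at the second. On this step -38.7 kcal/mol plus 3.1 kcal/mol gives -35.6 kcal/mol, which is the value computed at ωB97M-V/def2-TZVP to the tenth.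

How often such an estimate holds was counted on some computed cases of the class; for further cases it may hold less often.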